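We put two drawings on the board, `C=C/[CH:6]=[N+:5](/[CH2-:7])C` and `[CH2-:7]/[N+:5](C)=[CH:6]/[C:2](C)=O`, both to be set against acetylene, `C#C`. Each is an azomethine ylide: N5 carries a methyl group and stands between the two ends, C6 and C7. C7 is a bare methylene end in both drawings. On C6 we see a vinyl group in one and an acetyl group in the other. That is the one change, and it sits directly on an atom that gains a bond. Here is the vinyl case as drawn: `C=C/[CH:6]=[N+:5](\C)[CH2-:7].[CH:3]#[CH:8]>>C=C[C@@H:6]1[N:5](C)[CH2:7][CH:8]=[CH:3]1`. C6-C3 forms and C7-C8 forms. The acetyl case is drawn the same way, with its own group on C6. The product has a five-membered ring with the nitrogen in it.

From the structures one would expect the acetyl group to pull the negative charge shared by C6 and C7 into its oxygen. The forecaster reasoned that this push-pull ylide sits comfortably before any reaction and that reaching the transition state breaks that conjugation. The vinyl group should only extend a neutral conjugated chain, and it should raise the energy of the electrons that attack acetylene. Interrupting that conjugation should cost less than for a carbonyl. The forecaster concluded that the vinyl member would have the lower barrier, and it guessed a size for the gap.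

The setting, unless another is named: electronic energy, ωB97M-V/def2-TZVP//B3LYP-D3(BJ)/def2-SVP, the gas phase, with a barrier measured from the separated molecules. The blind forecast that the vinyl member would have the lower barrier holds: the barrier in electronic energy above the separated molecules at ωB97M-V/def2-TZVP//B3LYP-D3(BJ)/def2-SVP in the gas phase for the acetyl member, 4.4 kcal/mol, is higher than that for the vinyl member, -0.3 kcal/mol. In the calculation, the barrier in electronic energy above the separated molecules at ωB97M-V/def2-TZVP//B3LYP-D3(BJ)/def2-SVP in the gas phase of the vinyl member lies 4.7 kcal/mol below that of the acetyl member. The blind forecast of 2.5 kcal/mol for the gap by which the vinyl member would lie below the other, both barriers taken in electronic energy above the separated molecules at ωB97M-V/def2-TZVP//B3LYP-D3(BJ)/def2-SVP in the gas phase, came out 2.2 kcal/mol too small.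

Now we go to the two transition states and take the forming bonds one at a time. For all that we read there, the bond orders are of Wiberg's kind, in the IAO basis, at B3LYP-D3(BJ)/def2-SVP. The transition state is early in both members. The group sits on C6. The bond to ask about next is C6-C3. The two members are about the same in the C6-C3 distance and the share of its change in bond order that C6-C3 has made, all at the transition state. Then we turn to C7-C8, at the methylene end. C7-C8 at the transition state of the acetyl member, 2.31 Å, is shorter than that bond at the transition state of the vinyl member, 2.41 Å, and the share of its change in bond order that C7-C8 has made at the transition state of the acetyl member, 28%, is larger than that at the transition state of the vinyl member, 21%. Within each member we set the two forming bonds beside each other. C6-C3 at the transition state of the acetyl member, 2.49 Å, is longer than C7-C8, 2.31 Å. C6-C3 at the transition state of the vinyl member, 2.47 Å, is longer than C7-C8, 2.41 Å, and at the transition state of the vinyl member, C7-C8 and C6-C3 are about equally far along.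

Where does each step end? The reaction energy in electronic energy between the separate, relaxed molecules of the two sides at ωB97M-V/def2-TZVP//B3LYP-D3(BJ)/def2-SVP in the gas phase for the acetyl member, -75.9 kcal/mol, is higher than that for the vinyl member, -84.0 kcal/mol.

How does the C7-C8 distance at the transition state stand beside the barrier in this pair? In this pair the lower barrier in electronic energy above the separated molecules at ωB97M-V/def2-TZVP//B3LYP-D3(BJ)/def2-SVP in the gas phase goes with the longer C7-C8 distance at the transition state.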